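`Clc1ccc([N+:6]#[C-:4])cc1.CO[c:10]1[n:11][n:1][c:9](OC)[n:5][n:8]1`

Start with what sits on the reacting atoms. In the six-membered ring of four nitrogens, C9 and C10 have two nitrogens between them on either path round the ring, and each carries a methoxy group. C4 is the terminal carbon of the isocyanide, and its neighbour N6 bears a chlorophenyl ring. Here is the step as drawn: `Clc1ccc([N+:6]#[C-:4])cc1.CO[c:10]1[n:11][n:1][c:9](OC)[n:5][n:8]1>>CO[C@@:10]12/[C:4](=[N:6]\c3ccc(Cl)cc3)[C@@:9](OC)([N:1]=[N:11]1)[N:5]=[N:8]2`. As drawn, from left to right, this step is a [4+1] cycloaddition of an isocyanide to a 1,2,4,5-tetrazine.

What changes? C4-C10 and C4-C9 are the new bonds, and C4 becomes a bridge between C9 and C10. C10-N8, C10-N11, N5-C9 and C9-N1 each drop to a single bond. N1-N11 and N8-N5 each rise to a double bond, and C4-N6 drops to a double bond.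

What might you expect from the structures alone? The forecaster reasoned that C4 would donate into the vacant orbital of the ring and accept from its filled one. It thought the two methoxy groups would slow the attack. It reasoned that the chlorophenyl group would also slow it slightly. The forecaster argued that the two new carbon-carbon bonds and the imine should outweigh what the ring gives up. A clearly downhill step was expected.

Now the numbers, and first their convention: here the level is ωB97M-V/def2-TZVP//B3LYP-D3(BJ)/def2-SVP in the gas phase, energies are told in electronic energy and a barrier is measured from the separated molecules, save where something else is named. The calculation gives a 21.7 kcal/mol barrier above the separated molecules, in electronic energy at ωB97M-V/def2-TZVP//B3LYP-D3(BJ)/def2-SVP in the gas phase. As for the height of this saddle point, the blind forecast of 17.0 kcal/mol for the barrier in electronic energy above the separated molecules at ωB97M-V/def2-TZVP//B3LYP-D3(BJ)/def2-SVP in the gas phase turned out 4.7 kcal/mol too low.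

Is that the only way to quote it? Go through the kinds of energy in turn. Next comes a 22.1 kcal/mol barrier above the separated molecules, in electronic energy with zero-point energy at ωB97M-V/def2-TZVP//B3LYP-D3(BJ)/def2-SVP in the gas phase. At B3LYP-D3(BJ)/def2-SVP in the gas phase, electronic energy with zero-point energy in place of electronic energy moves the barrier, counted from the separated molecules, by 0.4 kcal/mol: the two values count as about the same. The enthalpy of activation is the heat content of the saddle point minus that of the reactants, with zero-point and thermal energy included. Its value here is a 21.9 kcal/mol barrier above the separated molecules, in enthalpy at ωB97M-V/def2-TZVP//B3LYP-D3(BJ)/def2-SVP in the gas phase. At B3LYP-D3(BJ)/def2-SVP in the gas phase, enthalpy in place of electronic energy moves the barrier, counted from the separated molecules, by 0.2 kcal/mol: the two values count as about the same. Free energy brings a 32.6 kcal/mol barrier above the separated molecules, in free energy (harmonic, 1 atm) at ωB97M-V/def2-TZVP//B3LYP-D3(BJ)/def2-SVP in the gas phase. At B3LYP-D3(BJ)/def2-SVP in the gas phase, free energy (harmonic, 1 atm) in place of electronic energy raises the barrier, counted from the separated molecules, by 10.9 kcal/mol. Treating the low modes after Grimme gives a 35.0 kcal/mol barrier above the separated molecules, in free energy (low modes after Grimme, 1 atm) at ωB97M-V/def2-TZVP//B3LYP-D3(BJ)/def2-SVP in the gas phase. A change of standard state gives a 30.8 kcal/mol barrier above the separated molecules, in free energy (harmonic, 1 M) at ωB97M-V/def2-TZVP//B3LYP-D3(BJ)/def2-SVP in the gas phase. The same change with the low modes after Grimme gives a 33.1 kcal/mol barrier above the separated molecules, in free energy (low modes after Grimme, 1 M) at ωB97M-V/def2-TZVP//B3LYP-D3(BJ)/def2-SVP in the gas phase.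

From where do you count? Take the complex as your zero, and the calculation shows a 28.2 kcal/mol barrier above the complex of the two partners, in electronic energy at ωB97M-V/def2-TZVP//B3LYP-D3(BJ)/def2-SVP in the gas phase. With free energy and the low modes after Grimme, this zero gives a 29.0 kcal/mol barrier above the complex of the two partners, in free energy (low modes after Grimme, 1 atm) at ωB97M-V/def2-TZVP//B3LYP-D3(BJ)/def2-SVP in the gas phase. Counted from the complex of the two partners the barrier in electronic energy at B3LYP-D3(BJ)/def2-SVP in the gas phase is 9.2 kcal/mol higher than counted from the separated molecules. Keep basis-set superposition in mind: with a double-zeta basis, partners that sit close use each other's basis functions, so the complex and the saddle point both come out a few kcal/mol too low relative to the separated molecules.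

Where does the step lead? The two sides differ by a reaction energy that comes to 3.7 kcal/mol between the separate, relaxed molecules of the two sides, in electronic energy at ωB97M-V/def2-TZVP//B3LYP-D3(BJ)/def2-SVP in the gas phase. The path spans a reaction energy that comes to 9.6 kcal/mol between the minima at the two ends of the path, in electronic energy at ωB97M-V/def2-TZVP//B3LYP-D3(BJ)/def2-SVP in the gas phase. The same path shows a reaction energy that comes to 12.5 kcal/mol between the minima at the two ends of the path, in electronic energy at B3LYP-D3(BJ)/def2-SVP in the gas phase. The blind forecast of -27.0 kcal/mol for the reaction energy in electronic energy between the separate, relaxed molecules of the two sides at ωB97M-V/def2-TZVP//B3LYP-D3(BJ)/def2-SVP in the gas phase turned out 30.7 kcal/mol too low.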